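What stays the same in both reactions is the whole reacting frame, written out for the 2-pyridyl member: `c1ccc([C:8](/[CH:2]=[CH:7]/COC[CH:3]=[CH2:1])=[CH2:5])nc1>>c1ccc([C:8]2=[CH:2][C@@H:7]3COC[C@@H:3]3[CH2:1][CH2:5]2)nc1`. The 3-pyridyl partner is `[CH2:1]=[CH:3]COC/[CH:7]=[CH:2]/[C:8](=[CH2:5])c1cccnc1`. Read along the labels and the diene runs C5, C8, C2, C7. From C7 a chain of methylene, oxygen and methylene leads to C3, and C3 with C1 is the terminal alkene. Two bonds form in the step, C7-C3 and C5-C1. Within the diene, C2-C8 rises to a double bond, while C7-C2 and C8-C5 each drop to a single bond. C3-C1 drops to a single bond as well. The product as drawn has a six-membered carbon ring fused to a five-membered ring that holds the oxygen, with one double bond left in the six-membered ring.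

The one thing that differs is how the pyridyl ring is attached. It stands on C8 in both reactions. No new bond forms at C8, yet C8 is bonded directly to C5, one end of a forming bond, and to C2. In the 2-pyridyl member the ring nitrogen is bonded directly to the ring carbon that carries C8. In the 3-pyridyl member one ring carbon stands between them.

What does moving that nitrogen do to the barrier? What does it do at the transition state, and where does the step end?

Energies come next; unless something else is named, an energy here is an electronic energy at ωB97M-V/def2-TZVP on geometries from B3LYP-D3(BJ)/def2-SVP in the gas phase, and a barrier is counted from the reactant at its lowest located minimum. Moving the nitrogen is the whole change, and from the 2-pyridyl member to the 3-pyridyl member the barrier in electronic energy above the reactant at its lowest located minimum at ωB97M-V/def2-TZVP//B3LYP-D3(BJ)/def2-SVP in the gas phase goes up by 3.1 kcal/mol, from 21.4 kcal/mol to 24.5 kcal/mol.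

Now the transition states. By bond order is meant the Wiberg bond order in the IAO basis, by charge the IAO charge, at B3LYP-D3(BJ)/def2-SVP. The questions start at C5-C1, whose end C5 is bonded to C8, and go on to C7-C3 at the other end of the diene. How far has each new bond come in each member? What charge sits on C5 and C1, and on C7 and C3? How evenly do the bonds change? The two members are about the same in the mean share of their change in bond order that the two forming bonds have made, the charge on C7, the charge on C5, the charge on C3, the charge on C1 and the synchronicity, all at the transition state. And where along the path do the saddle points stand? For the two reactions, the transition state is early in both members.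

Both members close to the same fused ring system, and for the end of the step the reaction energy in electronic energy between the separate, relaxed molecules of the two sides at ωB97M-V/def2-TZVP//B3LYP-D3(BJ)/def2-SVP in the gas phase for the 2-pyridyl member, -43.5 kcal/mol, is lower than that for the 3-pyridyl member, -41.1 kcal/mol.

Last, the two barriers once more, on the method that produced the geometries. The barrier in electronic energy above the reactant at its lowest located minimum at B3LYP-D3(BJ)/def2-SVP in the gas phase for the 2-pyridyl member, 16.0 kcal/mol, is lower than that for the 3-pyridyl member, 18.9 kcal/mol.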